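Student: Take `FC(F)c1cn[c:4]([N:3]=[N+:6]=[N-:8])[n:5]c1>>FC(F)c1cn[c:4]2[n:3][n:6][n:8][n:5]2c1`: which bonds change here, how far does the barrier move between two kinds of calculation, and what do I allow for on a next step of this class?

Tutor: One bond has to be made, N5-N8, and bonds already present change their order: in the Kekulé form, C4-N3 becomes double, while N3-N6 and C4-N5 become single. As drawn, from left to right, this step is an azide-tetrazole ring closure. The reactant is a six-membered pyrimidine ring with two ring nitrogens, and N5 is one of them. C4 stands between N5 and the other ring nitrogen, and it carries the azide group through N3. That azide is a chain of three nitrogens: N3 on C4, then N6 in the middle with a formal positive charge, then N8 at the end with a formal negative charge. N3 and N6 are joined by a double bond, and N6-N8 is drawn as a double bond as well. On the ring carbon opposite C4 sits the difluoromethyl group, and the two ring carbons beside that one each bear a hydrogen. N5 has two neighbours in the reactant, C4 and a ring carbon, and N8 has one, N6. Both ends of the new bond belong to one molecule, so the step has one reactant and one product, built from the same atoms. In the product, N5-N8 closes a five-membered tetrazole ring of C4, N3, N6, N8 and N5, fused to the six-membered ring through the bond between C4 and N5. N5 now bears three ring bonds, C4-N3 gains double-bond character, N6-N8 is a bond of the new ring, and the formal charges of the azide are gone as drawn. Both barriers are electronic energies in the gas phase, counted from the reactant at its lowest located minimum, on geometries from B3LYP-D3(BJ)/def2-SVP. -0.2 kcal/mol: by so much this step's barrier moves from B3LYP-D3(BJ)/def2-SVP, 25.1 kcal/mol, to B3LYP-D3(BJ)/def2-TZVP, 24.9 kcal/mol. Eight of ten of the 355 steps of its class computed alike show a move between -0.5 kcal/mol and +0.7 kcal/mol, with a median of -0.1 kcal/mol: this step lies inside that span. The class's median move, -0.1 kcal/mol, is small: what counts on a next step of this class computed alike is the allowance: the barrier at B3LYP-D3(BJ)/def2-SVP with the median added came within 0.8 kcal/mol of the barrier at B3LYP-D3(BJ)/def2-TZVP in eight of ten or more of these steps. For this step the sum is 25.0 kcal/mol and the barrier at B3LYP-D3(BJ)/def2-TZVP 24.9 kcal/mol: 0.1 kcal/mol apart, within the allowance.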